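From `[N-:5]=[N+:8]=[O:3].COC(=O)C[C:7](C)=[CH2:9]>>COC(=O)C[C@@:7]1(C)[N:5]=[N:8][O:3][CH2:9]1`, the bonds to make are O3-C9 and N5-C7. As drawn, from left to right, this step is a 1,3-dipolar cycloaddition of nitrous oxide to an alkene. Both of these bonds are new on the product side, and no atom leaves either molecule. Nitrous oxide is a chain of three atoms, N5, N8 and O3, with N8 in the middle; as drawn it has double bonds from N8 to each end, a negative charge on N5 and a positive charge on N8. The alkene is a small methyl ester whose carbon-carbon double bond joins C7 and C9. C9 is a bare methylene end with two hydrogens. C7 carries a methyl group and a methylene link to the ester carbonyl. The product is one neutral molecule built on a five-membered ring of C7, N5, N8, O3 and C9. In that ring O3-N8 drops to a single bond, and C9-C7 drops to a single bond. The double bond of the ring lies between N5 and N8, and the formal charges of nitrous oxide are gone. C7 now holds four different groups: the methyl group, the ester arm, N5 and C9. The drawing gives this new stereocentre one definite configuration. By reaction energy is meant the difference between the separate, relaxed molecules of the two sides; the energies are electronic, in the gas phase; both levels are run on one set of geometries, from B3LYP-D3(BJ)/def2-SVP. This step's reaction energy reads -12.0 kcal/mol at M06-2X/def2-TZVP and -13.8 kcal/mol at ωB97M-V/def2-TZVP, a shift of -1.8 kcal/mol. Over 284 counted steps of this class, the shift has a median of -2.3 kcal/mol, eight of ten from -2.9 kcal/mol to -1.8 kcal/mol; among those counted, this step lies at the upper end of that span. For a further step of this class, take 2.3 kcal/mol off its reaction energy at M06-2X/def2-TZVP to estimate the one at ωB97M-V/def2-TZVP, with a margin of 0.6 kcal/mol, that span's farthest reach from its median; such a margin covers the move from one level to the other and says nothing of the error left at the second. This step by the rule: -12.0 kcal/mol less 2.3 kcal/mol comes to -14.3 kcal/mol; the calculation at ωB97M-V/def2-TZVP has -13.8 kcal/mol, a gap of 0.5 kcal/mol, inside the margin; the rule aside, 1.8 kcal/mol separates the value at M06-2X/def2-TZVP from the value at ωB97M-V/def2-TZVP.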